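On the diene `C/[CH:3]=[CH:8]/[CH:2]=[CH2:7]`, C3 carries a methyl group, while the other terminus, C7, is a methylene end. In `COC[C:4](C)=[S:6]`, C4 carries a methyl group and a methoxymethyl group, and S6 is doubly bonded to C4. The step as drawn is `C/[CH:3]=[CH:8]/[CH:2]=[CH2:7].COC[C:4](C)=[S:6]>>COC[C@@:4]1(C)[CH2:7][CH:2]=[CH:8][C@@H:3](C)[S:6]1`.

As drawn, from left to right, this step is a hetero-Diels-Alder reaction of a diene with a thiocarbonyl compound.

What changes in the bonding? C7-C4 forms and C3-S6 forms, and these two new bonds close the product ring. C7-C2 drops to a single bond, C8-C3 drops to a single bond, and C4-S6 drops to a single bond. C2-C8 rises to a double bond. At the transition state the reacting atoms form a ring of six atoms, in the endo arrangement, with methoxymethyl as the reference group.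

How high is that saddle point, and which number deserves the name of barrier? A convention comes first: unless something else is named, an energy here is an electronic energy at ωB97M-V/def2-TZVP on geometries from B3LYP-D3(BJ)/def2-SVP in the gas phase and a barrier is counted from the separated molecules. The calculation finds a 10.4 kcal/mol barrier above the separated molecules, in electronic energy at ωB97M-V/def2-TZVP//B3LYP-D3(BJ)/def2-SVP in the gas phase.

What happens when vibrations enter the count? Zero-point energy brings a 12.3 kcal/mol barrier above the separated molecules, in electronic energy with zero-point energy at ωB97M-V/def2-TZVP//B3LYP-D3(BJ)/def2-SVP in the gas phase.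

What does enthalpy make of it? The enthalpy of activation is the heat taken up at constant pressure in going from the separated molecules to the transition state. This quantity comes out as an 11.5 kcal/mol barrier above the separated molecules, in enthalpy at ωB97M-V/def2-TZVP//B3LYP-D3(BJ)/def2-SVP in the gas phase.

And free energy? Here the step has a 25.8 kcal/mol barrier above the separated molecules, in free energy (harmonic, 1 atm) at ωB97M-V/def2-TZVP//B3LYP-D3(BJ)/def2-SVP in the gas phase. For the method that supplied the geometries, the barrier, counted from the separated molecules, rises by 15.4 kcal/mol when free energy (harmonic, 1 atm) takes the place of electronic energy at B3LYP-D3(BJ)/def2-SVP in the gas phase.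

Does the handling of the low modes matter? With that treatment, the saddle point stands at a 26.2 kcal/mol barrier above the separated molecules, in free energy (low modes after Grimme, 1 atm) at ωB97M-V/def2-TZVP//B3LYP-D3(BJ)/def2-SVP in the gas phase.

What remains is the standard state. The harmonic treatment now has a 24.0 kcal/mol barrier above the separated molecules, in free energy (harmonic, 1 M) at ωB97M-V/def2-TZVP//B3LYP-D3(BJ)/def2-SVP in the gas phase. The Grimme treatment has a 24.3 kcal/mol barrier above the separated molecules, in free energy (low modes after Grimme, 1 M) at ωB97M-V/def2-TZVP//B3LYP-D3(BJ)/def2-SVP in the gas phase.

Where does the step lead? The path ends with a reaction energy of -36.3 kcal/mol between the minima at the two ends of the path, in electronic energy at ωB97M-V/def2-TZVP//B3LYP-D3(BJ)/def2-SVP in the gas phase. The geometry method finds a reaction energy of -31.7 kcal/mol between the minima at the two ends of the path, in electronic energy at B3LYP-D3(BJ)/def2-SVP in the gas phase.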